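The bonds to be made and broken can be read from `CC(C)/[CH:8]=[S+:2]/[O-:3].Fc1cccc([C:6]#[CH:1])c1>>CC(C)[C@H:8]1[S:2][O:3][C:6](c2cccc(F)c2)=[CH:1]1`: C8-C1 and O3-C6 form, C8-S2 drops to a single bond, and the triple bond C1-C6 becomes a double bond. As drawn, from left to right, this step is a 1,3-dipolar cycloaddition of a sulfine (a thiocarbonyl oxide) to an alkyne. This sulfine has two forms, and this step starts from the one with the larger group on carbon across from the oxygen; its barrier and reaction energy count from that form alone. In the sulfine `CC(C)/[CH:8]=[S+:2]/[O-:3]`, the chain of heavy atoms C8, S2, O3 carries formal charges at its sulfur and oxygen: S2 is positive, O3 is negative, and a single bond joins them. C8 bears one hydrogen and an isopropyl group, and its double bond runs to S2. The alkyne `[CH:1]#[C:6]c1cccc(F)c1` is terminal. C1 bears the hydrogen, and C6 bears a phenyl ring with a fluorine in the meta position relative to the alkyne. The product `CC(C)[C@@H:8]1[CH:1]=[C:6](c2cccc(F)c2)[O:3][S:2]1` is neutral, with formal charges on neither S2 nor O3. Its five-membered ring runs C8, S2, O3, C6, C1 and back to C8, with sulfur and oxygen as neighbours. C8 is a stereocentre in the product, with four single bonds, to hydrogen, the isopropyl group, S2 and C1, and the drawing gives it one configuration. S2 has two neighbours there, C8 and O3, and O3 has S2 and C6. C6 is the alkene carbon that holds both O3 and the fluorinated phenyl ring. The level is B3LYP-D3(BJ)/def2-SVP throughout, and the kind of energy is electronic; every structure stays as optimised in the gas phase; a solvent model changes the energy alone; each barrier stands above the separated molecules. From the gas phase to a conductor-like polarizable continuum model of acetonitrile this step's barrier goes from 9.8 kcal/mol to 11.1 kcal/mol: a change of +1.3 kcal/mol. Among the steps counted for the class, 695 in all, the barrier shifts by a median of +3.1 kcal/mol, in eight of ten steps by +1.5 kcal/mol to +4.2 kcal/mol; this step, itself counted, lies below that span. When a further step of the class is taken up, its barrier in the gas phase plus 3.1 kcal/mol stands for the one in the conductor-like model of acetonitrile, in most cases within 1.6 kcal/mol (so far does the span reach from its median); the margin is on the shift alone, not on how true the continuum model is; with 1.6 kcal/mol of margin on 3.1 kcal/mol, eight cases of ten share the sign of the shift, while its size runs from +1.5 kcal/mol to +4.2 kcal/mol. This step's barrier by the rule is 9.8 kcal/mol plus 3.1 kcal/mol, which is 12.9 kcal/mol; in the conductor-like model of acetonitrile the calculation finds 11.1 kcal/mol, and that leaves 1.8 kcal/mol, outside the margin; had nothing been added, only 1.3 kcal/mol would lie between the two: this step is served better without the rule.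

How often such an estimate holds was counted on some computed cases of the class; for further cases it may hold less often.

The def2-SVP basis is too small for the bonds of oxidised sulfur. On the same geometries the more reliable ωB97M-V/def2-TZVP gives this step a gas-phase barrier of 20.8 kcal/mol.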